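I start with what is drawn. The reactant is `C[C:8]1=[C:9](N)[CH:4](N)[N:7]=[N:2]1`. It is a five-membered ring. C8 carries a methyl group. C9 carries an amino group. C4 carries a second amino group and one hydrogen. N7 and N2 are joined by a double bond, and N2 closes the ring back to C8.

The product is `C[C:8](=[N+:2]=[N-:7])/[C:9](N)=[CH:4]/N`. It is an open chain. C8 now bears a diazo group made of N2 and N7. The amino groups stay where they were.

Now the bonds. C4-N7 breaks, and that opens the ring. C4-C9 rises to a double bond. C9-C8 drops to a single bond. C8-N2 rises to a double bond. No bond forms.

What would one expect from this alone? The forecaster reasoned that the double bonds would shift along the chain as the ring bond stretches. It reasoned that nothing else has to form, so the path should run in one motion over one transition state. The forecaster argued that the amino group on C4 could push its lone pair toward the breaking bond. The forecaster thought that the amino group on C9 would steady the emerging carbon-carbon double bond. It reasoned that the ring should have nothing special to keep it closed, so the climb was expected to be an easy one. The transition state was expected midway along the bond breaking.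

Now I walk the path. I need conventions. For the energies, the level is B3LYP-D3(BJ)/def2-SVP in the gas phase and the energies are given in electronic energy, unless something else is named; a barrier is counted from the minimum at the reactant end of the path. For the bonds, the charges are IAO charges and the bond orders are of Wiberg's kind, in the IAO basis.

I watch C4-N7, the one bond that opens the ring. I pick a point on the way up. There, 26% into the stretch of the path in which the bonds change, the electronic energy at B3LYP-D3(BJ)/def2-SVP in the gas phase stands at 17.9 kcal/mol above the minimum at the reactant end of the path; C4-N7 is 1.83 Å long (bond order 0.74).

What to look at next? Where is the top? On the path, the transition state lies at 68% of the stretch of the path in which the bonds change. At that top the calculation finds a barrier of 29.4 kcal/mol in electronic energy above the minimum at the reactant end of the path at B3LYP-D3(BJ)/def2-SVP in the gas phase. A second level on the same geometries gives a barrier of 38.6 kcal/mol in electronic energy above the minimum at the reactant end of the path at ωB97M-V/def2-TZVP//B3LYP-D3(BJ)/def2-SVP in the gas phase.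

Then I go to the end of the stretch and look at the same two atoms again. Here, 100% into the stretch of the path in which the bonds change, the electronic energy at B3LYP-D3(BJ)/def2-SVP in the gas phase stands at 24.4 kcal/mol above the minimum at the reactant end of the path; C4-N7 is 2.76 Å long (bond order 0.11).

Now the accounts. On the height of the climb, the blind forecast of 20.0 kcal/mol for the barrier in electronic energy above the minimum at the reactant end of the path at B3LYP-D3(BJ)/def2-SVP in the gas phase lies 9.4 kcal/mol under the calculated value. As to where the top sits, the blind forecast that the transition state would be central does not hold: judged by how far the bond changes have come, the transition state is late. The forecast that the path would run in one stage holds: the path runs in one stage.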